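`C=C[C:5]#[N+:8][O-:6].C/[N:2]=[CH:9]/CC(F)F>>C=C[C:5]1=[N:8][O:6][C@H:9](CC(F)F)[N:2]1C`

`C[C:5]#[N+:8][O-:6].C/[N:2]=[CH:9]/CC(F)F>>C[C:5]1=[N:8][O:6][C@H:9](CC(F)F)[N:2]1C`

The two reactions drawn here belong to one class: read from left to right, each is a 1,3-dipolar cycloaddition of a nitrile oxide to an imine.

One group separates the two drawings: the vinyl member has a vinyl group on C5 of the nitrile oxide, and the methyl member has a methyl group there. The rest of each drawing is identical. In the nitrile oxide, C5 is triple-bonded to N8, and N8 carries O6, with a formal plus charge on N8 and a formal minus charge on O6. The imine partner has a methyl group on N2, and N2 is double-bonded to C9. C9 carries one hydrogen and a difluoroethyl chain, which is a methylene group joined to a carbon bearing two fluorines. In both members, two bonds form: C5-N2 and O6-C9. C5-N8 drops to a double bond, and N2-C9 drops to a single bond. All the old links between atoms stay in place. The changed group sits directly on C5, an atom that gains a bond. Each product is a neutral five-membered ring of C5, N8, O6, C9 and N2. C9 is a stereocentre in the ring, drawn with the same hand in both products. The vinyl member's product keeps its vinyl double bond outside the ring.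

One set of geometries, from B3LYP-D3(BJ)/def2-SVP, serves both kinds of energy, and the harmonic frequencies come from there too; which barrier is the lower is said only for gaps over 1.0 kcal/mol; both members' barriers are counted from the separated molecules; the barriers are given at B3LYP-D3(BJ)/def2-SVP, in the gas phase, all of them; 298.15 K and 1 atm, ideal gas, are the conditions of the free energies; at the saddle point the two molecules move as one: of two molecules' translation and rotation only one molecule's is left, and the free energy counts that loss where the electronic energy does not.

In electronic energy one finds a barrier of 2.7 kcal/mol for the vinyl member and of 5.4 kcal/mol for the methyl member: the vinyl member has the lower barrier, by 2.7 kcal/mol.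

The barriers in free energy are 16.5 kcal/mol for the vinyl member and 17.9 kcal/mol for the methyl member; the gap is 1.4 kcal/mol, and the lower barrier is the vinyl member's.

From electronic energy to free energy the vinyl member's barrier moves by +13.8 kcal/mol and the methyl member's by +12.5 kcal/mol: the gap (the methyl member's barrier less the vinyl member's) goes from +2.7 kcal/mol to +1.4 kcal/mol and so moves by 1.3 kcal/mol.

Among 70 counted pairs that 61 reactions of the class form, a gap moves by 0.8 kcal/mol in the median where a barrier moves by 13.1 kcal/mol (sizes alone), and by 1.5 kcal/mol or less in eight pairs of ten; of the 59 pairs with a called gap in electronic energy the order is the same in free energy for 46, the other way round for none and too close to call for 13; the class's count takes in this pair too.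

As for a further pair of this class, the gap in electronic energy carries over to free energy as it is, within 1.5 kcal/mol in eight cases of ten; the barriers themselves move at least twice as far: 13.1 kcal/mol in the median against 0.8 kcal/mol; these numbers are on the change of the kind of energy alone, not on how true the harmonic treatment is.

The gap of this pair moves by 1.3 kcal/mol, which lies within the 1.5 kcal/mol that covers eight cases of ten; the vinyl member has the lower barrier in electronic energy and in free energy alike: the order holds.

How often such an estimate holds was counted on some computed cases of the class; for further cases it may hold less often.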